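`C/[C:1](C1CC1)=[S+:4]\[O-:5].c1coc([C:8]#[CH:3])n1>>C[C@:1]1(C2CC2)[S:4][O:5][C:8](c2ncco2)=[CH:3]1`

`C/[C:1](CC#N)=[S+:4]\[O-:5].c1coc([C:8]#[CH:3])n1>>C[C@:1]1(CC#N)[S:4][O:5][C:8](c2ncco2)=[CH:3]1`

Taken from left to right as drawn, the one reaction is a 1,3-dipolar cycloaddition of a sulfine (a thiocarbonyl oxide) to an alkyne and so is the other.

One group on C1 separates the two drawings: the cyclopropyl member has a cyclopropyl ring there, and the cyanomethyl member has a cyanomethyl group. On the left of each arrow stand two molecules. One is the sulfine, in which C1 carries a methyl group and is double-bonded to S4, and S4 bears O5, with a plus charge on S4 and a minus charge on O5. The other is the terminal alkyne, with the triple bond C3-C8 and an oxazole ring on C8, and this partner is common to both members. On the right of each arrow stands one molecule, built around a ring of five atoms: C1, S4, O5, C8, C3. Two bonds are new, C1-C3 and O5-C8. No bond is lost outright: C1-S4 drops to a single bond, C3-C8 is a double bond on the right, and the charges on S4 and O5 are gone. The changed group stands directly on C1, an atom whose bonds change, on both sides of the arrow. In the cyclopropyl member a ring carbon of the group is bonded to C1. In the cyanomethyl member a methylene carbon is bonded to C1, and the cyano group stands one atom further off.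

The reaction energies compared are electronic ones, for the gas phase; a difference of 1.0 kcal/mol or less is too close to call; above that, the lower reaction energy is the more negative or less positive one; either member's reaction energy is a difference between the separate, relaxed molecules of the two sides: right-hand side less left-hand side; the same structures, those optimised at B3LYP-D3(BJ)/def2-SVP, are used at both levels.

At B3LYP-D3(BJ)/def2-SVP the reaction energy of the cyclopropyl member is -61.7 kcal/mol and that of the cyanomethyl member -63.2 kcal/mol, so that the cyanomethyl member lies 1.5 kcal/mol lower.

The reaction energies at ωB97M-V/def2-TZVP are -51.5 kcal/mol (the cyclopropyl member) and -52.9 kcal/mol (the cyanomethyl member); the two differ by 1.4 kcal/mol, with the cyanomethyl member the lower.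

On paper, the cyanomethyl member's reaction forwards and the cyclopropyl member's backwards add up to an exchange, whose energy is the cyanomethyl member's reaction energy less the cyclopropyl member's.

On going from B3LYP-D3(BJ)/def2-SVP to ωB97M-V/def2-TZVP the reaction energy of the cyclopropyl member shifts by +10.2 kcal/mol, the one of the cyanomethyl member by +10.3 kcal/mol; the difference reads -1.5 kcal/mol at B3LYP-D3(BJ)/def2-SVP and -1.4 kcal/mol at ωB97M-V/def2-TZVP and so changes by 0.1 kcal/mol.

For 566 pairs from 461 reactions of the class, signs aside, the median is 11.6 kcal/mol for a reaction energy's shift and 0.6 kcal/mol for a difference's change, and 1.8 kcal/mol bounds the change in eight pairs out of ten; a lower member can be named at B3LYP-D3(BJ)/def2-SVP in 435 pairs: at ωB97M-V/def2-TZVP the same member is lower in 374, the other in none, and the call is too close in 61; this pair is part of that count.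

If the pair is a new one of this class, the difference at ωB97M-V/def2-TZVP can be put equal to the one at B3LYP-D3(BJ)/def2-SVP, a rule that is off by 1.8 kcal/mol or less eight times out of ten; the lower member stays the lower in 374 of 435 pairs that can be ranked; the 0.6 kcal/mol of a difference compares with 11.6 kcal/mol for a reaction energy on its own: at least double; the accuracy of either level is not what these counts test.

This pair: a change of 0.1 kcal/mol in the difference, within the 1.8 kcal/mol that covers eight pairs in ten; at B3LYP-D3(BJ)/def2-SVP as at ωB97M-V/def2-TZVP, the lower reaction energy belongs to the cyanomethyl member.

How often such an estimate holds was counted on some computed cases of the class; for further cases it may hold less often.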